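The bonds to be made and broken, named by their atom labels, are read from the reaction as drawn: `[CH3:6][OH:8].COC[C:4](C1CCC1)=[O:1]>>[CH2:6]=[O:8].COC[C@@H:4](C1CCC1)[OH:1]`. The step drawn here, read from left to right, is an uncatalysed transfer of two hydrogens from an alcohol to a carbonyl group. The alcohol is methanol, `[CH3:6][OH:8]`, whose carbon C6 bears H6 and two unnamed hydrogens and whose oxygen O8 bears H8. The carbonyl partner is a ketone, `COC[C:4](=[O:1])C1CCC1`, with a double bond between C4 and O1. C4 bears no hydrogen. Its two carbon substituents are a methoxymethyl group and a cyclobutyl group, and the cyclobutyl group is a four-membered carbon ring joined to C4 through one ring carbon. The ether oxygen of the methoxymethyl group stands one carbon away from C4. All the species are drawn neutral, with no formal charge on any atom. On the ketone side, two new bonds to hydrogen are needed: H6-C4 forms at the carbonyl carbon, and H8-O1 forms at the carbonyl oxygen. On the alcohol side, two bonds break: H6-C6 is lost from the carbon, and O8-H8 is lost from the oxygen. H6 therefore passes from carbon to carbon, while H8 passes from oxygen to oxygen. C6-O8 rises to a double bond, and C4-O1 drops to a single bond. The cyclobutyl ring and the methoxymethyl group hold none of the changing bonds. The new products are formaldehyde, `[CH2:6]=[O:8]`, and a secondary alcohol, `COC[C@H:4]([OH:1])C1CCC1`, in which C4 now bears the former H6 and is a stereocentre drawn with one defined configuration, and O1 now bears the former H8. Electronic energies in the gas phase, barriers from the separated molecules; both levels on geometries from B3LYP-D3(BJ)/def2-SVP. The barrier of this step: 25.5 kcal/mol at B3LYP/def2-SVP; 20.6 kcal/mol at B3LYP-D3(BJ)/def2-SVP; the move, -4.9 kcal/mol. For that change the class's median is -5.1 kcal/mol over 92 steps computed alike; eight of ten lie between -6.5 kcal/mol and -4.1 kcal/mol; this step lies inside that span. Add the class's median to a barrier at B3LYP/def2-SVP: in eight of ten or more of these steps the sum lay within 1.4 kcal/mol of the barrier at B3LYP-D3(BJ)/def2-SVP; on a next step of the class allow for as much. On this step itself 25.5 kcal/mol with the median added gives 20.4 kcal/mol, 0.2 kcal/mol from the 20.6 kcal/mol at B3LYP-D3(BJ)/def2-SVP: within that allowance; taken as it is, the barrier at B3LYP/def2-SVP misses that at B3LYP-D3(BJ)/def2-SVP by 4.9 kcal/mol; this step is itself among the 92 steps counted. B3LYP-D3(BJ)/def2-SVP puts this step's barrier too low: on the same geometries ωB97M-V/def2-TZVP gives 29.9 kcal/mol.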